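`Fc1ccc(/[CH:8]=[CH:6]/[CH2:5][B:9]2OCCO2)cc1`

Here B9-C8 forms and B9-C5 breaks in the reaction `Fc1ccc(/[CH:8]=[CH:6]/[CH2:5][B:9]2OCCO2)cc1>>Fc1ccc([C@H:8]([CH:6]=[CH2:5])[B:9]2OCCO2)cc1`. As drawn, from left to right, this step is a 1,3-borotropic shift of an allylboron compound.

What is the starting molecule? The reactant `Fc1ccc(/[CH:8]=[CH:6]/[CH2:5][B:9]2OCCO2)cc1` is a chain of three carbons, C5, C6 and C8, with a benzene ring at one end and boron at the other. C5 is a methylene carbon with two hydrogens, bonded to C6 and to B9. C6 carries one hydrogen and is drawn with a double bond to C8. C8 carries one hydrogen and the benzene ring, and fluorine stands on the ring carbon opposite the one bonded to C8.

What does the boron bear? B9 is bonded to two oxygens, and a bridge of two carbons joins these oxygens to each other. That ring has five members as drawn, and it comes through the step unchanged.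

What is the product? In `[CH2:5]=[CH:6][C@H:8]([B:9]1OCCO1)c1ccc(F)cc1` the same three carbons are present, with the boron at the other end of the chain. C8 now carries four different groups: hydrogen, the fluorinated benzene ring, the boron and C6. It is drawn with a defined configuration. C5 is a methylene end with two hydrogens and is bonded to C6 alone among the heavy atoms.

Which bonds change, and how? B9-C5 breaks. B9-C8 forms, in the same step. The boron thus passes from one end of the three-carbon chain to the other, while C6 stays between C5 and C8. C5-C6 rises to a double bond, and C6-C8 drops to a single bond.

What stays as it was? The ring around the boron, the benzene ring with its fluorine and every hydrogen keep their places as drawn. The step therefore involves one molecule and a single boron atom that changes its carbon partner, and each of the two ends of the chain is a reacting atom bearing its own groups: the benzene ring at C8, two hydrogens at C5.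

How far along the path does the saddle point of this step lie?

At B3LYP-D3(BJ)/def2-SVP in the gas phase: electronic energies, counted from the minimum at the reactant end of the path; a bond's progress is the share made of its change in Wiberg bond order between the path's two ends. The step has a barrier of 42.1 kcal/mol and a reaction energy of +6.0 kcal/mol. At the saddle point B9-C8 measures 1.83 Å (bond order 0.50) and B9-C5 measures 1.92 Å (bond order 0.44). On the mean the two forming and breaking bonds have come 54% of their way at the saddle point; the 52 steps of its class computed alike show a median of 54%, eight of ten between 51% and 58%: this step lies inside that span. Cut in two at their median reaction energy, +5.4 kcal/mol, these steps stand so: the less uphill half has its saddle points at a median of 53%, the other half at 54%: within a point of each other: in this class the two halves do not part; this step is of the more uphill half. Over 116 classes computed alike the classes' saddle points lie at a median of 27% in the most downhill third of the classes, by their median reaction energies (-107.7 kcal/mol to -31.9 kcal/mol), of 40% in the middle third and of 51% in the third at the uphill end (-6.0 kcal/mol to +37.8 kcal/mol); this step's class, at +5.4 kcal/mol, stands in the last third; for related steps textbooks know this direction, the more downhill the earlier the saddle point, as the Hammond postulate. Eight of ten or more of the steps of this step's class keep within 4 points of its median; allow for as much on a next step of the class.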